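Two molecules enter both paths: `CCC(=O)[N-:9][N+:7](C)=[CH2:1]` and `CC[C:3]#[CH:5]`. In the former, C1 is a methylene carbon joined by a double bond to N7, which bears a formal positive charge and a methyl group; N7 is joined in turn to N9, which bears a formal negative charge and a propanoyl group. In the latter, C3 and C5 are joined by a triple bond; C3 carries the ethyl group and C5 carries a hydrogen. C1 and N9 are the two ends of the three-atom chain, and these ends take up the two alkyne carbons, whichever way the partners meet. Each product as drawn holds a five-membered ring of two nitrogens and three carbons, and the formal charges are gone. C1-N7 drops to a single bond on both paths. The nitrogen-nitrogen bond stays in place, the propanoyl group stays on N9 and the methyl group stays on N7. Between C3 and C5 a double bond remains in each product.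

The fork lies in which alkyne carbon goes to which end of the chain. On the substituted carbon at nitrogen path, drawn as `CCC(=O)[N-:9][N+:7](C)=[CH2:1].CC[C:3]#[CH:5]>>CCC(=O)[N:9]1[N:7](C)[CH2:1][CH:5]=[C:3]1CC`, C1-C5 forms and N9-C3 forms. The carbon with the ethyl group ends up bonded to N9, in `CCC(=O)N1C(CC)=CCN1C`. On the substituted carbon at carbon path, drawn as `CCC(=O)[N-:9][N+:7](C)=[CH2:1].CC[C:3]#[CH:5]>>CCC(=O)[N:9]1[N:7](C)[CH2:1][C:3](CC)=[CH:5]1`, C1-C3 forms and N9-C5 forms. There the carbon with the ethyl group ends up bonded to C1, in `CCC(=O)[N:9]1[CH:5]=[C:3](CC)[CH2:1][N:7]1C`, and N9 holds the carbon with the hydrogen. The names of the paths record just that.

How high is the barrier on each path, and which path has the lower one? By bond order is meant the Wiberg bond order in the IAO basis, at B3LYP-D3(BJ)/def2-SVP. With that measure in hand, how far has each new bond come at each transition state? On the substituted carbon at nitrogen path the calculation finds that C1-C5 stands at 36% of its change in bond order at the transition state of the substituted carbon at nitrogen path, while N9-C3 stands at 17% of its change in bond order. Turning to the substituted carbon at carbon path, C1-C3 stands at 28% of its change in bond order at the transition state of the substituted carbon at carbon path, and N9-C5 stands at 21% of its change in bond order.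

Now the energies. Here the level is ωB97M-V/def2-TZVP//B3LYP-D3(BJ)/def2-SVP in the gas phase, energies are told in electronic energy and a barrier is measured from the separated molecules, save where something else is named. For the two barriers, from the substituted carbon at carbon path to the substituted carbon at nitrogen path the barrier in electronic energy above the separated molecules at ωB97M-V/def2-TZVP//B3LYP-D3(BJ)/def2-SVP in the gas phase goes down by 3.6 kcal/mol, from 14.7 kcal/mol to 11.1 kcal/mol. Of the two routes, the substituted carbon at nitrogen path is favoured over the substituted carbon at carbon path, of the paths computed.

How do the two transition states compare? Taking both new bonds at once, the mean share of their change in bond order that the two forming bonds have made at the transition state of the substituted carbon at carbon path, 25%, and that at the transition state of the substituted carbon at nitrogen path, 27%, are about the same. Where do these points sit along their paths? The transition state is early in both paths. How evenly do the two new bonds grow? The synchronicity at the transition state of the substituted carbon at nitrogen path, 0.65, is smaller than that at the transition state of the substituted carbon at carbon path, 0.86. On the substituted carbon at nitrogen path, which of C1-C5 and N9-C3 has moved further? C1-C5 is further along than N9-C3 at the transition state of the substituted carbon at nitrogen path.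

Each path ends in its own ring. For the two products, the reaction energy in electronic energy between the separate, relaxed molecules of the two sides at ωB97M-V/def2-TZVP//B3LYP-D3(BJ)/def2-SVP in the gas phase on the substituted carbon at carbon path, -62.9 kcal/mol, is higher than that on the substituted carbon at nitrogen path, -64.2 kcal/mol. Last comes the pair of barriers from the method that supplied the geometries: the barrier in electronic energy above the separated molecules at B3LYP-D3(BJ)/def2-SVP in the gas phase on the substituted carbon at carbon path, 9.8 kcal/mol, is higher than that on the substituted carbon at nitrogen path, 6.7 kcal/mol.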